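Look first at what sits on the reacting atoms of `C/[CH:1]=[CH:3]\[O:8][CH2:5][CH:6]=[CH2:9]`. C1 carries a methyl group and is doubly bonded to C3; C3 is tied to the oxygen O8; O8 holds the methylene C5, which leads on to C6 and the terminal methylene C9. Count those atoms and you have six. What must happen to reach `C[C@@H:1]([CH2:9][CH:6]=[CH2:5])[CH:3]=[O:8]`? C1-C9 forms, O8-C5 breaks, C3-O8 rises to a double bond, C5-C6 rises to a double bond, C1-C3 drops to a single bond and C6-C9 drops to a single bond. The six reacting atoms make a ring at the transition state, and its shape is a chair.

How high would you guess the climb to be, with the structures alone before you? The forecaster reasoned that the chair would be the normal arrangement for a shift of this kind. It thought that the cis geometry would force the methyl group on C1 into a pseudoaxial place, and that this would push the barrier up somewhat against the unsubstituted parent. It expected the methyl group to steady a partial positive charge at C1, a mistaken premise since C1 is the electron-rich end of the enol ether, and it judged that this effect would count for almost nothing. For the reaction energy, the forecaster argued that trading the enol ether for a carbonyl group should release energy, and that the new bond at a tertiary carbon should add something on top.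

Now you need an energy, and an energy needs a convention: what follows is electronic energy at ωB97M-V/def2-TZVP on geometries from B3LYP-D3(BJ)/def2-SVP in the gas phase wherever nothing else is named, with each barrier counted from the reactant at its lowest located minimum. For this saddle point the calculation gives a barrier of 31.4 kcal/mol in electronic energy above the reactant at its lowest located minimum at ωB97M-V/def2-TZVP//B3LYP-D3(BJ)/def2-SVP in the gas phase. On the height of the climb, the blind forecast of 28.0 kcal/mol for the barrier in electronic energy above the reactant at its lowest located minimum at ωB97M-V/def2-TZVP//B3LYP-D3(BJ)/def2-SVP in the gas phase came out 3.4 kcal/mol too low. For the two sides of the step the calculation gives a reaction energy of -18.7 kcal/mol in electronic energy between the separate, relaxed molecules of the two sides at ωB97M-V/def2-TZVP//B3LYP-D3(BJ)/def2-SVP in the gas phase. On that count, the blind forecast of -19.0 kcal/mol for the reaction energy in electronic energy between the separate, relaxed molecules of the two sides at ωB97M-V/def2-TZVP//B3LYP-D3(BJ)/def2-SVP in the gas phase came out 0.3 kcal/mol too low, which counts as a hit.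

From where do you count? Start at the other zero, and the calculation gives a barrier of 31.5 kcal/mol in electronic energy above the minimum at the reactant end of the path at ωB97M-V/def2-TZVP//B3LYP-D3(BJ)/def2-SVP in the gas phase.

What do other levels make of the same geometry? In the calculation, the same saddle point gives a barrier in electronic energy above the reactant at its lowest located minimum in the gas phase of 26.2 kcal/mol at B3LYP-D3(BJ)/def2-SVP, 29.1 kcal/mol at PBE0-D3(BJ)/def2-SVP, 27.8 kcal/mol at PBE0-D3(BJ)/def2-TZVP and 31.4 kcal/mol at ωB97M-V/def2-TZVP. Against the geometry's own level, going from B3LYP-D3(BJ)/def2-SVP to PBE0-D3(BJ)/def2-SVP//B3LYP-D3(BJ)/def2-SVP, in electronic energy in the gas phase, raises the barrier by 2.9 kcal/mol. With the other basis, going from B3LYP-D3(BJ)/def2-SVP to PBE0-D3(BJ)/def2-TZVP//B3LYP-D3(BJ)/def2-SVP, in electronic energy in the gas phase, raises the barrier by 1.6 kcal/mol.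

And the medium? By the calculation, going from the gas phase to a conductor-like polarizable continuum model of toluene at B3LYP-D3(BJ)/def2-SVP, in electronic energy, moves the barrier by 0.5 kcal/mol, which counts as about the same. For the second medium, going from the gas phase to a conductor-like polarizable continuum model of acetonitrile at B3LYP-D3(BJ)/def2-SVP, in electronic energy, moves the barrier by 1.0 kcal/mol, which counts as about the same.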